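`CCC(=O)N1C[C:1](=[O+:4][O-:8])C1`

When someone quotes "the barrier" of this step, which number do they mean?

Let us begin with the bonds, C1-O8 and C1-O4, in the step as drawn: `CCC(=O)N1C[C:1](=[O+:4][O-:8])C1>>CCC(=O)N1C[C:1]2(C1)[O:4][O:8]2`. C1-O8 forms. C1-O4 drops to a single bond. O4 and O8 stay joined to each other from one side to the other, and the formal charges they carry on the left are gone on the right. The product holds a three-membered ring of one carbon and two oxygens, and that carbon is also a member of the four-membered ring with the nitrogen, whose propanoyl group stays untouched. As drawn, from left to right, this step is a closure of a carbonyl oxide to a dioxirane.

So two questions stand open. How high is the saddle point between these two structures, and what happens to that height when the kind of energy changes? We also want to know where the step ends.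

Throughout, energies are given in electronic energy at ωB97M-V/def2-TZVP//B3LYP-D3(BJ)/def2-SVP in the gas phase and a barrier is counted from the reactant at its lowest located minimum, unless something else is named. Start with the bare electronic energy, where the calculation finds a barrier of 17.2 kcal/mol in electronic energy above the reactant at its lowest located minimum at ωB97M-V/def2-TZVP//B3LYP-D3(BJ)/def2-SVP in the gas phase. Next comes zero-point energy, and the saddle point has a barrier of 16.4 kcal/mol in electronic energy with zero-point energy above the reactant at its lowest located minimum at ωB97M-V/def2-TZVP//B3LYP-D3(BJ)/def2-SVP in the gas phase.

The enthalpy of activation is the heat taken up in going from the reactant to the saddle point at constant pressure, with the vibrations and thermal motion included. In enthalpy, the step has a barrier of 16.1 kcal/mol in enthalpy above the reactant at its lowest located minimum at ωB97M-V/def2-TZVP//B3LYP-D3(BJ)/def2-SVP in the gas phase.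

Free energy is the next kind, and the harmonic treatment yields a barrier of 17.0 kcal/mol in free energy (harmonic, 1 atm) above the reactant at its lowest located minimum at ωB97M-V/def2-TZVP//B3LYP-D3(BJ)/def2-SVP in the gas phase. Treating the low modes after Grimme gives a barrier of 16.8 kcal/mol in free energy (low modes after Grimme, 1 atm) above the reactant at its lowest located minimum at ωB97M-V/def2-TZVP//B3LYP-D3(BJ)/def2-SVP in the gas phase. The standard state is the last choice: with it changed, the harmonic treatment yields a barrier of 17.0 kcal/mol in free energy (harmonic, 1 M) above the reactant at its lowest located minimum at ωB97M-V/def2-TZVP//B3LYP-D3(BJ)/def2-SVP in the gas phase. The low modes after Grimme, on that standard state, give a barrier of 16.8 kcal/mol in free energy (low modes after Grimme, 1 M) above the reactant at its lowest located minimum at ωB97M-V/def2-TZVP//B3LYP-D3(BJ)/def2-SVP in the gas phase.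

Each of these numbers belongs to one and the same saddle point. Now to where the step leads. The step has a reaction energy that comes to -28.5 kcal/mol in electronic energy between the minima at the two ends of the path at ωB97M-V/def2-TZVP//B3LYP-D3(BJ)/def2-SVP in the gas phase. The step also shows a reaction energy that comes to -24.8 kcal/mol in electronic energy between the minima at the two ends of the path at B3LYP-D3(BJ)/def2-SVP in the gas phase.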